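I start with what is drawn. The core of `N#Cc1ccc([C@@:4]2(C(F)(F)F)[CH2:8][C:6](=O)[O:3]2)cc1` is a ring of four atoms. Going round it I meet C4, C8, C6 and O3. C4 carries two groups outside the ring: the trifluoromethyl group and a benzene ring with a cyano group para to it. C8, next to it, is a plain methylene. C6 is the carbonyl carbon, with its own oxygen outside the ring. O3 links C6 back to C4.

Four ring bonds, two ways to pair them. Each path breaks two ring bonds and turns the other two into double bonds. I write down the ketene loss: `N#Cc1ccc([C@@:4]2(C(F)(F)F)[CH2:8][C:6](=O)[O:3]2)cc1>>N#Cc1ccc([C:4](C(F)(F)F)=[O:3])cc1.O=[C:6]=[CH2:8]`. Here C8-C4 breaks and O3-C6 breaks. C8-C6 rises to a double bond and C4-O3 rises to a double bond. What is left is the ketone `N#Cc1ccc(C(=O)C(F)(F)F)cc1` and ketene, `[CH2:8]=[C:6]=O`. C8 and C6 stay bonded and depart as one fragment, with the outside oxygen still on C6.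

Now the other pairing: `N#Cc1ccc([C@@:4]2(C(F)(F)F)[CH2:8][C:6](=O)[O:3]2)cc1>>N#Cc1ccc([C:4](C(F)(F)F)=[CH2:8])cc1.O=[C:6]=[O:3]`. Here C8-C6 breaks and C4-O3 breaks. C8-C4 rises to a double bond and O3-C6 rises to a double bond. What is left is the alkene `[CH2:8]=[C:4](c1ccc(C#N)cc1)C(F)(F)F` and carbon dioxide, `O=[C:6]=[O:3]`. C6 takes O3 along, and C8 stays on C4.

The aryl ring and the trifluoromethyl group stay on C4 on both paths. The paths differ in what C4 ends up bonded to: oxygen on the ketene path, carbon on the other.

Before any number, what would one guess from the drawing alone? On the carbon dioxide path, positive character would gather on C4. The forecaster reasoned that the trifluoromethyl group would penalize that path. The forecaster reasoned that the cyano group would pull electron density away from the ring. It argued that carbon dioxide would be an extremely stable product. On the ketene path, the new carbonyl at C4 should be a comparatively destabilized ketone. Ketene should also be a far less stable fragment than carbon dioxide. The forecaster expected that the carbon dioxide path would have the lower barrier. It thought that the substituents would narrow the gap between the two.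

Barriers are counted from the reactant at its lowest located minimum; unless something else is named they are given in electronic energy, in the gas phase, at ωB97M-V/def2-TZVP//B3LYP-D3(BJ)/def2-SVP. On the order of the two paths, the blind forecast that the loss of carbon dioxide path would have the lower barrier holds: the barrier in electronic energy above the reactant at its lowest located minimum at ωB97M-V/def2-TZVP//B3LYP-D3(BJ)/def2-SVP in the gas phase on the loss of carbon dioxide path, 47.3 kcal/mol, is lower than that on the loss of a ketene path, 57.7 kcal/mol. The blind forecast of 8.0 kcal/mol for the gap by which the loss of carbon dioxide path would lie below the other, both barriers taken in electronic energy above the reactant at its lowest located minimum at ωB97M-V/def2-TZVP//B3LYP-D3(BJ)/def2-SVP in the gas phase, came out 2.4 kcal/mol too small.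

I write the outcome down plainly. The loss of carbon dioxide path is favoured over the loss of a ketene path, of the paths computed, and the barrier in electronic energy above the reactant at its lowest located minimum at ωB97M-V/def2-TZVP//B3LYP-D3(BJ)/def2-SVP in the gas phase of the loss of a ketene path lies 10.4 kcal/mol above that of the loss of carbon dioxide path.

What about the two product sides? The reaction energy in electronic energy between the separate, relaxed molecules of the two sides at ωB97M-V/def2-TZVP//B3LYP-D3(BJ)/def2-SVP in the gas phase on the loss of a ketene path, 32.7 kcal/mol, is higher than that on the loss of carbon dioxide path, -9.7 kcal/mol.

Those are end points. Now the saddle points between them. Charges are IAO charges and bond orders are Wiberg bond orders in the IAO basis, at B3LYP-D3(BJ)/def2-SVP. How far have the breaking bonds come on each path? The mean share of their change in bond order that the two breaking bonds have made at the transition state of the loss of carbon dioxide path, 59%, and that at the transition state of the loss of a ketene path, 63%, are about the same. Where does each transition state sit on its path? The transition state of the loss of a ketene path is late, and the transition state of the loss of carbon dioxide path is central.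

Do the two breaking bonds of a path move in step? The synchronicity at the transition state of the loss of carbon dioxide path, 0.61, is smaller than that at the transition state of the loss of a ketene path, 0.97. I look into the pair on the carbon dioxide path. At the transition state of the loss of carbon dioxide path, C4-O3 is further along than C8-C6.

Now the charges, ring atom by ring atom. I begin at the methylene carbon: the charge on C8 at the transition state of the loss of carbon dioxide path, -0.37 e, is more positive than that at the transition state of the loss of a ketene path, -0.43 e. At the ring oxygen, the charge on O3 at the transition state of the loss of carbon dioxide path, -0.51 e, is more negative than that at the transition state of the loss of a ketene path, -0.47 e. At the carbonyl carbon, the charge on C6 at the transition state of the loss of carbon dioxide path, 0.57 e, is more positive than that at the transition state of the loss of a ketene path, 0.50 e. That leaves the carbon with the two groups: the charge on C4 at the transition state of the loss of carbon dioxide path, 0.16 e, is more negative than that at the transition state of the loss of a ketene path, 0.29 e.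

Does the charge on C4 go along with the barrier in this pair?

In this pair the lower barrier in electronic energy above the reactant at its lowest located minimum at ωB97M-V/def2-TZVP//B3LYP-D3(BJ)/def2-SVP in the gas phase goes with the less positive charge on C4 at the transition state.

Last I check the geometry's own level. The barrier in electronic energy above the reactant at its lowest located minimum at B3LYP-D3(BJ)/def2-SVP in the gas phase on the loss of a ketene path, 52.9 kcal/mol, is higher than that on the loss of carbon dioxide path, 39.2 kcal/mol.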